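In the step `c1ccc([N-:6][N+:9]#[CH:4])cc1.COC[C:8]#[N:3]>>COC[c:8]1[n:6](-c2ccccc2)[n:9][cH:4][n:3]1`, which of the two new bonds changes first along the path?

As drawn, from left to right, this step is a 1,3-dipolar cycloaddition of a nitrile imine to a nitrile. Partner A is `[CH:4]#[N+:9][N-:6]c1ccccc1`, which bears C4, N6 and N9, and partner B is `COC[C:8]#[N:3]`, which bears N3 and C8. In partner A, C4 carries a hydrogen and is drawn triple-bonded to N9, which bears a formal positive charge. N9 is bonded to N6, which bears a formal negative charge and the phenyl ring. Partner B offers a triple bond between C8 and N3, with the methoxymethyl group on C8. The product, `COC[c:8]1[n:3][cH:4][n:9][n:6]1-c1ccccc1`, is a ring of five atoms in which N6 is linked to C8 and C4 is linked to N3. Two bonds form, C4-N3 and N6-C8, and, as drawn, no bond breaks. C4-N9 and N3-C8 are drawn triple on the left and stand inside the ring on the right, and N9-N6 stands inside the ring as well.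

How far apart are the atoms of each new bond at the transition state? The optimised structure, which has a single imaginary frequency of 331i cm-1, shows C4-N3 at 2.07 Å and N6-C8 at 2.38 Å at the transition state. For comparison, the same atoms have C4-N3 at 1.36 Å at the product end of the path and N6-C8 at 1.37 Å.

Bond orders are Wiberg bond orders in the IAO basis and charges are IAO charges, at B3LYP-D3(BJ)/def2-SVP. How far has each bond come in those terms? The two forming bonds show a bond order of 0.30 for C4-N3 at the transition state and a bond order of 0.17 for N6-C8. As a measure of progress, C4-N3 stands at 22% of its change in bond order, and N6-C8 stands at 14% of its change in bond order. Within the two partners, the same point has a bond order of 1.37 for N9-N6, a bond order of 2.11 for C4-N9 and a bond order of 2.64 for N3-C8. Placed on the path as a whole, on average the two forming bonds stand at 18% of their change in bond order, and the transition state is early.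

Which partner gives electrons as the new bonds take shape? For the frontier orbitals of the two molecules, the gap from the HOMO of partner B to the LUMO of partner A at B3LYP-D3(BJ)/def2-SVP, 6.5 eV, is larger than the gap from the HOMO of partner A to the LUMO of partner B at B3LYP-D3(BJ)/def2-SVP, 6.0 eV. The transition state itself carries a net charge of -0.01 e on partner A at the transition state and a net charge of 0.01 e on partner B at the transition state. Atom by atom, the path shows -0.17 e on C4 at the reactant end of the path and then -0.04 e on C4 at the transition state. Beside it stand -0.25 e on N3 at the reactant end of the path and -0.24 e on N3 at the transition state.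

Does the path divide into separate stages? Along the path the bonds change in one stage. Returning to the sequence of the two bonds, along the path C4-N3 changes before N6-C8. The imaginary mode offers a view of the same pair: C4-N3 makes up 81% of the stretching of the two forming bonds in the imaginary mode, and N6-C8 makes up 19% of the stretching of the two forming bonds in the imaginary mode.

How high is the climb to this point, and where does the step end? For the energies, energies are given in electronic energy at PBE0-D3(BJ)/def2-TZVP//B3LYP-D3(BJ)/def2-SVP in the gas phase, unless something else is named, and a barrier is counted from the separated molecules. The calculation gives a barrier of 4.6 kcal/mol in electronic energy above the separated molecules at PBE0-D3(BJ)/def2-TZVP//B3LYP-D3(BJ)/def2-SVP in the gas phase. The step ends with a reaction energy of -86.4 kcal/mol in electronic energy between the separate, relaxed molecules of the two sides at PBE0-D3(BJ)/def2-TZVP//B3LYP-D3(BJ)/def2-SVP in the gas phase.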